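Student: How much does the barrier of this step differ from one level of theory to another?

Tutor: Start with the ring of five reacting atoms at the saddle point of `CC[CH:2]=[N+:9]=[N-:1].C/[N:3]=[CH:7]/CC(F)F>>CC[C@@H:2]1[N:9]=[N:1][N:3](C)[C@H:7]1CC(F)F`: C2, N9, N1, N3 and C7. Let us read the left side of the drawing atom by atom. In `CC[CH:2]=[N+:9]=[N-:1]` the carbon C2 carries an ethyl group and a hydrogen, and it is double-bonded to N9, which is joined to the terminal nitrogen N1. N9 bears the positive formal charge and N1 the negative one. In `C/[N:3]=[CH:7]/CC(F)F` the nitrogen N3 carries a methyl group and is double-bonded to C7, and C7 carries a hydrogen and a difluoroethyl group.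

Now look at the right side, `CC[C@@H:2]1[N:9]=[N:1][N:3](C)[C@H:7]1CC(F)F`. Two bonds form: C2-C7 and N1-N3. C2 and N1 are the two ends of one molecule, and C7 and N3 are the two ends of the other. C2-N9 drops to a single bond, and C7-N3 drops to a single bond. The product is a five-membered ring with N9, N1 and N3 in a row, and the methyl group stays on N3.

The step drawn here, read from left to right, is a 1,3-dipolar cycloaddition of a diazo compound to an imine.

The drawing tells us which atoms join, but it leaves the energies open. How high does the saddle point lie above the two separated molecules? Where does the product lie? And how far apart are those figures at different levels? The saddle point and the minima on both sides were optimised at B3LYP-D3(BJ)/def2-SVP, and every other level here is a single point on those structures.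

Unless the sentence names something else, read every energy as electronic energy at B3LYP-D3(BJ)/def2-SVP in the gas phase and every barrier as measured from the separated molecules.

We begin with the level of the optimisation itself. The calculation gives a 10.8 kcal/mol barrier in electronic energy above the separated molecules at B3LYP-D3(BJ)/def2-SVP in the gas phase. For the two sides of the drawing, it yields a reaction energy that comes to -29.4 kcal/mol in electronic energy between the separate, relaxed molecules of the two sides at B3LYP-D3(BJ)/def2-SVP in the gas phase.

What does B3LYP/6-31G(d) make of those structures? Its single point comes to a 17.4 kcal/mol barrier in electronic energy above the separated molecules at B3LYP/6-31G(d)//B3LYP-D3(BJ)/def2-SVP in the gas phase. The product side stands at a reaction energy that comes to -22.7 kcal/mol in electronic energy between the separate, relaxed molecules of the two sides at B3LYP/6-31G(d)//B3LYP-D3(BJ)/def2-SVP in the gas phase. From B3LYP-D3(BJ)/def2-SVP to B3LYP/6-31G(d)//B3LYP-D3(BJ)/def2-SVP the barrier, counted from the separated molecules, rises by 6.6 kcal/mol; both barriers are in electronic energy in the gas phase.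

Now take the next single point, with the same two questions. For the saddle point, we have a 12.9 kcal/mol barrier in electronic energy above the separated molecules at PBE0-D3(BJ)/def2-TZVP//B3LYP-D3(BJ)/def2-SVP in the gas phase. For the product side, we have a reaction energy that comes to -32.5 kcal/mol in electronic energy between the separate, relaxed molecules of the two sides at PBE0-D3(BJ)/def2-TZVP//B3LYP-D3(BJ)/def2-SVP in the gas phase. From B3LYP-D3(BJ)/def2-SVP to PBE0-D3(BJ)/def2-TZVP//B3LYP-D3(BJ)/def2-SVP the barrier, counted from the separated molecules, rises by 2.1 kcal/mol; both barriers are in electronic energy in the gas phase.

One more single point remains, on the structures we started from. Here the saddle point comes out with a 14.5 kcal/mol barrier in electronic energy above the separated molecules at ωB97M-V/def2-TZVP//B3LYP-D3(BJ)/def2-SVP in the gas phase. The two sides of the reaction are separated by a reaction energy that comes to -31.2 kcal/mol in electronic energy between the separate, relaxed molecules of the two sides at ωB97M-V/def2-TZVP//B3LYP-D3(BJ)/def2-SVP in the gas phase. From B3LYP-D3(BJ)/def2-SVP to ωB97M-V/def2-TZVP//B3LYP-D3(BJ)/def2-SVP the barrier, counted from the separated molecules, rises by 3.7 kcal/mol; both barriers are in electronic energy in the gas phase.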